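A: Start from the drawing, `C/[CH:3]=[CH:4]/[C:7](O)=[C:2]=N`. C3 carries a methyl group and a hydrogen, and it is doubly bonded to C4. C4 is singly bonded to C7, which bears the hydroxyl group. C7 is doubly bonded to C2, and C2 in turn is doubly bonded to the terminal nitrogen.

B: So C2 has two double bonds, one on each side. And the product?

A: `[H]/N=[C:2]1\[C:7](O)=[CH:4][CH:3]1C`. C3 and C2 are the two ends of the carbon chain, and C3-C2 forms. That closes a ring of four carbons.

B: What of the bonds between the two ends?

A: C4-C3 drops to a single bond. C7-C4 rises to a double bond. C7-C2 drops to a single bond. The double bond from C2 to nitrogen stays as drawn and ends up outside the ring.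

B: One bond forms, none breaks, three change order. What do the reacting atoms look like at the saddle point?

A: C3, C4, C7 and C2 form a ring of four atoms there.

B: Then the questions. How high is the climb to that ring? Where does the product end lie relative to the start? And by how much does the barrier move when another level is put on the same structures?

A: The convention comes before any number: the level is B3LYP-D3(BJ)/def2-SVP in the gas phase and the energies are given in electronic energy, unless something else is named; a barrier is counted from the minimum at the reactant end of the path.

B: Go on, the geometry's own level.

A: For the closure the calculation finds a barrier of 27.1 kcal/mol in electronic energy above the minimum at the reactant end of the path at B3LYP-D3(BJ)/def2-SVP in the gas phase. Across the whole path it has a reaction energy of -9.0 kcal/mol in electronic energy between the minima at the two ends of the path at B3LYP-D3(BJ)/def2-SVP in the gas phase.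

B: Now the single points. Take the one with the closest name.

A: There the computed result is a barrier of 27.9 kcal/mol in electronic energy above the minimum at the reactant end of the path at B3LYP/def2-SVP//B3LYP-D3(BJ)/def2-SVP in the gas phase. Set against the starting value, in electronic energy in the gas phase, the change from B3LYP-D3(BJ)/def2-SVP to B3LYP/def2-SVP//B3LYP-D3(BJ)/def2-SVP moves the barrier, counted from the minimum at the reactant end of the path, by 0.8 kcal/mol, which counts as about the same. The two ends of the path are separated by a reaction energy of -8.2 kcal/mol in electronic energy between the minima at the two ends of the path at B3LYP/def2-SVP//B3LYP-D3(BJ)/def2-SVP in the gas phase.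

B: And the remaining level?

A: It yields a barrier of 28.9 kcal/mol in electronic energy above the minimum at the reactant end of the path at M06-2X/def2-TZVP//B3LYP-D3(BJ)/def2-SVP in the gas phase, along with a reaction energy of -9.9 kcal/mol in electronic energy between the minima at the two ends of the path at M06-2X/def2-TZVP//B3LYP-D3(BJ)/def2-SVP in the gas phase.

B: What is the shift for the barrier?

A: As for that, in electronic energy in the gas phase, the change from B3LYP-D3(BJ)/def2-SVP to M06-2X/def2-TZVP//B3LYP-D3(BJ)/def2-SVP raises the barrier, counted from the minimum at the reactant end of the path, by 1.8 kcal/mol.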